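`CC[C@@H:6]([CH:9]=[CH2:3])[O:4][C:5](N(C)C)=[CH2:7]`

I start with the bonds. C7-C3 forms. O4-C6 breaks. That is one bond made and one bond lost, and the rest is a change of bond order around them.

I read the reactant, `CC[C@@H:6]([CH:9]=[CH2:3])[O:4][C:5](N(C)C)=[CH2:7]`. O4 links C6 and C5. C5 carries the dimethylamino group and a double bond to the methylene C7. C6 carries an ethyl group and the vinyl unit made of C9 and C3. I trace the chain: C7, C5, O4, C6, C9, C3. Six atoms, and its two ends are the methylene carbons that have to meet.

Now the double bonds. C7-C5 drops to a single bond. C5-O4 rises to a double bond, so the product has an amide carbonyl. C9-C3 drops to a single bond. C6-C9 rises to a double bond. I write the product as `CC/[CH:6]=[CH:9]\[CH2:3][CH2:7][C:5](N(C)C)=[O:4]`. The whole step is `CC[C@@H:6]([CH:9]=[CH2:3])[O:4][C:5](N(C)C)=[CH2:7]>>CC/[CH:6]=[CH:9]\[CH2:3][CH2:7][C:5](N(C)C)=[O:4]`.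

At the transition state the reacting atoms form a ring of six atoms, and its shape is a chair.

What is open? How high is the barrier? From which starting point is it counted? What do other levels of theory give for the same geometries?

I fix the convention before any number: energies are given in electronic energy at ωB97M-V/def2-TZVP//B3LYP-D3(BJ)/def2-SVP in the gas phase, unless something else is named, and a barrier is counted from the reactant at its lowest located minimum.

With that fixed, the saddle point stands at a barrier of 28.0 kcal/mol in electronic energy above the reactant at its lowest located minimum at ωB97M-V/def2-TZVP//B3LYP-D3(BJ)/def2-SVP in the gas phase.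

Now the starting point. There is only one molecule here, yet there are two places to count from. One is the lowest minimum of the reactant. The other is the minimum where the path itself ends on the reactant side. For that second starting point I get a barrier of 22.9 kcal/mol in electronic energy above the minimum at the reactant end of the path at ωB97M-V/def2-TZVP//B3LYP-D3(BJ)/def2-SVP in the gas phase.

Now the level of theory. I keep the geometries and change only the level of the energy. I begin with the geometry's own level, where the calculation finds a barrier of 21.8 kcal/mol in electronic energy above the reactant at its lowest located minimum at B3LYP-D3(BJ)/def2-SVP in the gas phase. I take the shifts against it one at a time. As a first change, going from B3LYP-D3(BJ)/def2-SVP to B3LYP/6-31G(d)//B3LYP-D3(BJ)/def2-SVP, in electronic energy in the gas phase, raises the barrier, counted from the reactant at its lowest located minimum, by 2.1 kcal/mol. As a second, going from B3LYP-D3(BJ)/def2-SVP to ωB97X-D/def2-TZVP//B3LYP-D3(BJ)/def2-SVP, in electronic energy in the gas phase, raises the barrier, counted from the reactant at its lowest located minimum, by 5.7 kcal/mol. As a third, going from B3LYP-D3(BJ)/def2-SVP to M06-2X/def2-TZVP//B3LYP-D3(BJ)/def2-SVP, in electronic energy in the gas phase, raises the barrier, counted from the reactant at its lowest located minimum, by 6.6 kcal/mol. Set side by side, the barrier in electronic energy above the reactant at its lowest located minimum in the gas phase, always with the saddle point and the minima on both sides as optimised at B3LYP-D3(BJ)/def2-SVP, comes to 21.8 kcal/mol at B3LYP-D3(BJ)/def2-SVP, 24.0 kcal/mol at B3LYP/6-31G(d), 28.4 kcal/mol at M06-2X/def2-TZVP, 27.5 kcal/mol at ωB97X-D/def2-TZVP and 28.0 kcal/mol at ωB97M-V/def2-TZVP.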